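`CO[C@@H:3]1[CH2:7][C:5](C(F)(F)F)=[N:8]1`

One group separates the two molecules: C3 carries a methoxy group in `CO[C@@H:3]1[CH2:7][C:5](C(F)(F)F)=[N:8]1` and a fluoro group in `F[C@@H:3]1[CH2:7][C:5](C(F)(F)F)=[N:8]1`. Everything else is identical, including the trifluoromethyl group on C5. Drawn with labels, the methoxy member opens like this: `CO[C@@H:3]1[CH2:7][C:5](C(F)(F)F)=[N:8]1>>CO/[CH:3]=[N:8]\[C:5](C(F)(F)F)=[CH2:7]`. The fluoro member undergoes the same opening: `FC(F)(F)[C:5]1=[N:8][C@H:3](F)[CH2:7]1>>FC(F)(F)[C:5](=[CH2:7])/[N:8]=[CH:3]\F`.

Before asking about energies, a sceptic reads the drawings. C7-C3 breaks, and the ring opens. N8-C3 rises to a double bond. C7-C5 rises to a double bond as well, and C5-N8 drops to a single bond. The varied group therefore does not sit at some remote position: it stands directly on C3, an atom that loses its bond to C7.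

Three things have to be known. How high is the barrier for each group? How far has the breaking bond come at each transition state? Where does each step end?

Any answer depends on how the energies are defined, and that has to be clear from the start. Energies are given in electronic energy at ωB97M-V/def2-TZVP//B3LYP-D3(BJ)/def2-SVP in the gas phase, unless something else is named, and a barrier is counted from the reactant at its lowest located minimum. Now the barrier itself: from the methoxy member to the fluoro member the barrier in electronic energy above the reactant at its lowest located minimum at ωB97M-V/def2-TZVP//B3LYP-D3(BJ)/def2-SVP in the gas phase goes up by 6.2 kcal/mol, from 38.4 kcal/mol to 44.6 kcal/mol.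

That pair of numbers describes only the height of each saddle point, and its structure remains to be examined. The group stands on C3, and the bond to ask about is C7-C3. To measure its progress, one needs a definition: bond orders are Wiberg bond orders in the IAO basis, at B3LYP-D3(BJ)/def2-SVP. How far has this bond gone when each member reaches its transition state? The share of its change in bond order that C7-C3 has made at the transition state of the methoxy member, 49%, and that at the transition state of the fluoro member, 48%, are about the same. And where does each saddle point lie along its path? In the calculation, the transition state is central in both members.

The end of the step still has to be checked. Each product is an open chain with a methylene end at C7 and the varied group still on C3. What energy separates that chain from its ring? The reaction energy in electronic energy between the separate, relaxed molecules of the two sides at ωB97M-V/def2-TZVP//B3LYP-D3(BJ)/def2-SVP in the gas phase for the methoxy member, -8.5 kcal/mol, and that for the fluoro member, -8.0 kcal/mol, are about the same.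

One question remains for a careful reader: how much of the barrier comparison hangs on the method used for the energies? With the method of the geometries themselves, the barrier in electronic energy above the reactant at its lowest located minimum at B3LYP-D3(BJ)/def2-SVP in the gas phase for the methoxy member, 33.8 kcal/mol, is lower than that for the fluoro member, 41.2 kcal/mol.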